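`[CH2:3]=[NH+:4][CH2-:2].O=[N+]([O-])c1ccc(C[C:7]#[CH:1])cc1`

Take the ring of five atoms in which the bonds change, C3, N4, C2, C7 and C1, and read it off the drawing: `[CH2:3]=[NH+:4][CH2-:2].O=[N+]([O-])c1ccc(C[C:7]#[CH:1])cc1>>O=[N+]([O-])c1ccc(C[C:7]2=[CH:1][CH2:3][NH:4][CH2:2]2)cc1`. On the left, N4 holds C3 by a double bond and C2 by a single bond, with the positive charge on N4 and the negative charge on C2. The other molecule is a terminal alkyne: C1 carries the hydrogen, C7 carries a methylene link, and that link runs to a benzene ring with a nitro group in the para position.

As drawn, from left to right, this step is a 1,3-dipolar cycloaddition of an azomethine ylide to an alkyne.

From the two sides of the arrow, the bookkeeping is plain. Two bonds form, C3-C1 and C2-C7, and they close the ring. C3-N4 drops to a single bond. C1 and C7 stay joined, by a double bond on the right. The nitro group and its benzene ring stand outside the ring, on the methylene link at C7.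

What stays open is how the path runs from one drawing to the other, and for that the calculation has to speak. Unless something else is named, an energy here is an electronic energy at B3LYP-D3(BJ)/def2-SVP in the gas phase and a barrier is counted from the complex of the two partners. The bond orders are of Wiberg's kind, in the IAO basis.

Do the two new bonds, C3-C1 and C2-C7, change together or one after the other? Along the path C3-C1 and C2-C7 change together. C3-C1 reaches half of its change at 52% of the stretch of the path in which the bonds change, and C2-C7 reaches half of its change at 53% of that stretch.

Where on the way does the transition state lie? 30% of that stretch lies before the transition state. The pairs to watch at that spot are C3 with C1 and C2 with C7. Once 30% of the stretch of the path in which the bonds change lies behind, the electronic energy at B3LYP-D3(BJ)/def2-SVP in the gas phase has come to 5.0 kcal/mol above the complex of the two partners; C3-C1 measures 2.51 Å (bond order 0.21), C2-C7 measures 2.51 Å (0.20).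

How high is that top? The calculation shows a barrier that comes to 5.0 kcal/mol in electronic energy above the complex of the two partners at B3LYP-D3(BJ)/def2-SVP in the gas phase. Beside it stands a barrier that comes to 5.2 kcal/mol in electronic energy above the complex of the two partners at ωB97M-V/def2-TZVP//B3LYP-D3(BJ)/def2-SVP in the gas phase.

How far have C3-C1 and C2-C7 come by then in bond order? The two forming bonds have made 20% of their change in bond order at the transition state, on average: by that measure (under 40% early, over 60% late) it is early; where it lies on the way, in per cent of the stretch, is another measure. Which of the two has come further? C3-C1 and C2-C7 are about equally far along at the transition state.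

Carry on along the path toward the right of the arrow, with the same two pairs of atoms in view, C3 with C1 and C2 with C7. Once 75% of the stretch of the path in which the bonds change lies behind, the electronic energy at B3LYP-D3(BJ)/def2-SVP in the gas phase has come to 30.5 kcal/mol below the complex of the two partners; C3-C1 measures 1.94 Å (bond order 0.80), C2-C7 measures 1.91 Å (0.79). The point at 75% of that stretch is not the path's end: its energy stands 46.5 kcal/mol above the minimum at the product end of the path. The whole step carries a reaction energy of -77.0 kcal/mol in electronic energy between the minima at the two ends of the path at B3LYP-D3(BJ)/def2-SVP in the gas phase.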